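How far along its path does the saddle point of this step lie, and where does that stand among steps of its kind: `COC(=O)[N-:3][N+:4](C)=[CH2:9].O=C[CH:2]=[CH2:1]>>COC(=O)[N:3]1[N:4](C)[CH2:9][C@@H:2](C=O)[CH2:1]1`?

Let us begin with the bonds that have to change. Two new bonds have to be made, C9-C2 and N3-C1. Two bonds that are already there change their order: C9-N4 drops to a single bond, and C2-C1 drops to a single bond. Neither of those two is lost, and the atoms they join stay bonded in the product.

As drawn, from left to right, this step is a 1,3-dipolar cycloaddition of an azomethine imine to an alkene.

Now take the molecules one at a time and look at what sits on each reacting atom. The first partner, `[CH2:9]=[N+:4](C)[N-:3]C(=O)OC`, is the azomethine imine. Its three reacting atoms form a chain: C9, N4, N3. C9 is a methylene end, with two hydrogens and its double bond to N4. N4 carries the formal positive charge and a methyl group. N3 carries the formal negative charge and a methoxycarbonyl group, whose carbonyl carbon is bonded directly to that nitrogen. The two formal charges cancel, and the molecule is neutral overall.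

The second partner, `[CH2:1]=[CH:2]C=O`, is propenal. C1 is its terminal methylene end, with two hydrogens. C2 carries one hydrogen and a formyl group, whose carbon is bonded directly to C2.

Read the new bonds against those ends. The methylene end C9 joins the formyl-bearing C2, and the nitrogen N3, with its methoxycarbonyl group, joins the methylene end C1.

The product, `COC(=O)[N:3]1[CH2:1][C@H:2](C=O)[CH2:9][N:4]1C`, is a saturated five-membered ring with two neighbouring nitrogens. Walking round it, we meet N3, N4, C9, C2 and C1, and then come back to N3. N4 keeps its methyl group, N3 keeps its methoxycarbonyl group, and C2 keeps its formyl group. The formal charges are gone, and C2 is a stereocentre, standing between the two methylene carbons C9 and C1.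

The transition state of this step is endo, with the formyl group s-cis to the C2-C1 double bond.

Counted from the complex of the two partners, the energies are electronic, at B3LYP-D3(BJ)/def2-SVP in the gas phase; how far a bond has come is measured by the share made of its change in Wiberg bond order from end to end of the path.

The barrier comes to 1.8 kcal/mol, the reaction energy to -37.2 kcal/mol.

The saddle point in numbers: C9-C2 2.55 Å (bond order 0.19) and N3-C1 2.05 Å (bond order 0.39).

There the two forming bonds have come 25% of their way on the mean; in its class, 120 steps computed alike, the median is 31% and eight of ten lie between 27% and 34%: this step lies under the lower end of that span.

Cut in two at their median reaction energy, -37.5 kcal/mol, these steps part so: the more downhill half has its saddle points at a median of 31%, the other half at 32%: in this class the two halves do not part clearly; this step is of the less downhill half.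

The 87 classes computed alike, cut in three by their median reaction energies: in the most downhill third (-107.9 kcal/mol to -31.5 kcal/mol) the classes' saddle points lie at a median of 27%, in the middle third at 39%, in the third at the uphill end (-9.5 kcal/mol to +39.7 kcal/mol) at 51%; this step's class, at -37.5 kcal/mol, is of the first third; for related steps textbooks know this direction, the more downhill the earlier the saddle point, as the Hammond postulate.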